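Note to self, reading the drawing before touching any numbers: `Fc1ccccc1[C:5]#[N+:6][S-:2].CC(C)(C)[C:7]#[CH:3]>>CC(C)(C)[c:7]1[s:2][n:6][c:5](-c2ccccc2F)[cH:3]1`. On the left, C5 carries an ortho-fluorophenyl group and is triple-bonded to N6. N6 bears a formal positive charge, and S2, attached to N6, bears a formal negative charge. So the reacting unit is a nitrile sulfide, a chain of three atoms with the aryl ring on the carbon end and no substituent on the sulfur end. The fluorine stands on the ring carbon next to the one bonded to C5. The other partner is a terminal alkyne: C7 carries a tert-butyl group and C3 carries only its hydrogen.

Which alkyne carbon meets which end of the nitrile sulfide? Reading the product: C5 is bonded to C3, and S2 is bonded to C7. So the carbon with the hydrogen is joined to the carbon holding the aryl ring, and the carbon with the tert-butyl group is joined to sulfur.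

The product is an isothiazole, a five-membered ring of three carbons, one nitrogen and one sulfur. Going round it from sulfur: S2, N6, C5, C3, C7. The tert-butyl group stands on the ring carbon next to sulfur, the aryl group stands on the ring carbon next to nitrogen, and C3 keeps its hydrogen between them. Two new bonds are needed, C5-C3 and S2-C7, and the two partners become one ring in this single step. The sulfur-nitrogen bond is there on both sides. C5-N6 and C3-C7 are drawn as triple bonds on the left and as ring bonds on the right. The formal charges on N6 and S2 are absent from the product, which is drawn neutral.

No structure was relaxed in a solvent: each number there rests on single points at the gas-phase geometries and is set against the gas phase; energies are electronic, at B3LYP-D3(BJ)/def2-SVP, the barrier counted from the complex of the two partners; 0.5 kcal/mol or less counts as about the same. The calculation finds a barrier of 14.4 kcal/mol in the gas phase for this ring closure. The conductor-like model raises the barrier by 0.9 kcal/mol in acetonitrile and raises it by 0.4 kcal/mol in toluene: the second counts as about the same as in the gas phase. SMD raises the barrier by 0.9 kcal/mol in acetonitrile and raises it by 0.7 kcal/mol in toluene. Which of the two continuum models is used, the conductor-like one or SMD, moves the barrier by no more than 0.5 kcal/mol for either solvent. Charges are IAO charges. The labelled atoms are C5, N6 and S2 of the nitrile sulfide and C3 and C7 of the alkyne: C5-C3 and S2-C7 form, and C5-N6 and C3-C7 are the drawn triple bonds that become ring bonds. The labelled atoms bear about as much charge, whatever its sign, at the transition state as at the reactant end of the path. In every 100 steps computed alike whose labelled atoms bear about as much charge, signs aside, at the transition state, acetonitrile in the conductor-like model lowers the barrier in 46, raises it in 18 and leaves it about the same in 36: this step belongs to the 18 with the higher barrier; in SMD acetonitrile raises this step's barrier.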